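Which bonds have to change in `C[CH:2](C)[S:4][S@:8](c1cccc(C(F)(F)F)c1)=[O:6]>>C[C:2](C)=[S:4].FC(F)(F)c1cccc([S:8][OH:6])c1`?

H2-O6 has to form, while H2-C2 and S4-S8 have to break. As drawn, from left to right, this step is a syn elimination of a thiosulfinate over five centres, giving a thiocarbonyl compound and a sulfenic acid.

Start with the reactant, `C[CH:2](C)[S:4][S@:8](c1cccc(C(F)(F)F)c1)=[O:6]`. C2 carries two methyl groups, S4 and H2, and H2 is the one hydrogen on C2. S4 stands between C2 and S8, joined to each by a single bond. S8 has three neighbours: S4, O6 by a double bond, and a carbon of a benzene ring, and as drawn it is a stereocentre. That ring holds a trifluoromethyl group meta to S8. The five centres are H2, C2, S4, S8 and O6, with H2 at one end of the chain and O6 at the other.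

H2 passes from C2 to O6. C2-S4 rises to a double bond, which gives `C[C:2](C)=[S:4]`, where S4 has C2 as its one neighbour and C2 carries no hydrogen. The other product is `FC(F)(F)c1cccc([S:8][OH:6])c1`. In it, S8 has two neighbours, O6 and the ring carbon, each joined by a single bond, and O6 carries the former H2. S8 is no stereocentre in this molecule. All three species are drawn neutral.

The geometries are those optimised in the gas phase, and a solvent model enters by single-point energies on them; the zero of every barrier is the reactant at its lowest located minimum; all barriers rest on electronic energies from B3LYP-D3(BJ)/def2-SVP. From the gas phase to a conductor-like polarizable continuum model of toluene this step's barrier goes from 16.7 kcal/mol to 17.2 kcal/mol: a change of +0.5 kcal/mol. With 96 steps of this class counted, a median shift of +0.5 kcal/mol is found, and a span of +0.1 kcal/mol to +0.8 kcal/mol for eight of ten; this step is not one of the counted; it lies within that span. As for a further step of this class, the class's rule gives that step's barrier in the conductor-like model of toluene as the one in the gas phase plus 0.5 kcal/mol, the margin being 0.4 kcal/mol, the farthest that the span runs from its median; the margin tells how well the one medium's barrier can stand in for the other's, nothing on the continuum model's accuracy; with 0.4 kcal/mol of margin on 0.5 kcal/mol, eight cases of ten share the sign of the shift, while its size runs from +0.1 kcal/mol to +0.8 kcal/mol: which way is settled, how far is not. Put to this step, the rule gives 16.7 kcal/mol plus 0.5 kcal/mol, or 17.2 kcal/mol: to the tenth the barrier computed in the conductor-like model of toluene; had nothing been added, 0.5 kcal/mol would lie between the two. Oxidised sulfur needs a larger basis than def2-SVP. With the geometries unchanged, a better level, ωB97M-V/def2-TZVP, gives this step a gas-phase barrier of 29.8 kcal/mol.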